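How does this ring lose its nitrogen, and how high is the barrier on the way to the E-alkene and on the way to the Z-alkene?

Let us begin with the drawing, `C[C@H:9]1[CH:2]=[C:7](C2OCCO2)[CH2:5][N:6]=[N:3]1`. The six-membered ring runs C9, C2, C7, C5, N6, N3 and back to C9. C9 sits next to N3 and carries a methyl group and one hydrogen. C5 is a methylene carbon next to N6. C7 stands beside C5 and carries the dioxolane ring, and C2 lies between C7 and C9. The ring holds two double bonds as drawn, one between C2 and C7 and one between N6 and N3.

Now see what has to change. C9-N3 breaks, and C5-N6 breaks. C9-C2 rises to a double bond, and C7-C5 rises to a double bond. C2-C7 drops to a single bond, and N6-N3 rises to a triple bond, which releases `N#N`. Both paths make these same changes. They differ in the geometry of the double bond between C9 and C2: the E-alkene path ends in `C=C(/C=C/C)C1OCCO1`, and the Z-alkene path ends in `C=C(/C=C\C)C1OCCO1`. Written out in full, the two steps are `C[C@H:9]1[CH:2]=[C:7](C2OCCO2)[CH2:5][N:6]=[N:3]1>>C/[CH:9]=[CH:2]/[C:7](C1OCCO1)=[CH2:5].[N:6]#[N:3]` and `C[C@@H:9]1[CH:2]=[C:7](C2OCCO2)[CH2:5][N:6]=[N:3]1>>C/[CH:9]=[CH:2]\[C:7](C1OCCO1)=[CH2:5].[N:6]#[N:3]`. The two reactant drawings are mirror images, but the hand is arbitrary: either enantiomer can take either path.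

What would one expect from the structures alone? The forecaster reasoned that the methyl group on C9 would swing one of two ways as C9 flattened. An outward swing away from C5 should give the E-alkene. An inward swing toward the hydrogens on C5 should give the Z-alkene. The forecaster thought that the inward methyl would brush those hydrogens while the ring was still partly closed, and it reasoned that this would cost energy already at the transition state. The forecaster judged that the developing conjugation would be the same on both paths. The forecaster expected that the E-alkene path would have the lower barrier, and it guessed the size of the gap as well.

Energies are given in electronic energy at ωB97M-V/def2-TZVP//B3LYP-D3(BJ)/def2-SVP in the gas phase, unless something else is named, and a barrier is counted from the reactant at its lowest located minimum. Turning to the two barriers: the blind forecast that the E-alkene path would have the lower barrier holds: the barrier in electronic energy above the reactant at its lowest located minimum at ωB97M-V/def2-TZVP//B3LYP-D3(BJ)/def2-SVP in the gas phase on the Z-alkene path, 18.1 kcal/mol, is higher than that on the E-alkene path, 12.4 kcal/mol. The blind forecast of 4.0 kcal/mol for the gap by which the E-alkene path would lie below the other, both barriers taken in electronic energy above the reactant at its lowest located minimum at ωB97M-V/def2-TZVP//B3LYP-D3(BJ)/def2-SVP in the gas phase, came out 1.7 kcal/mol too small, which counts as a hit.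

The E-alkene path is favoured over the Z-alkene path, of the paths computed. In numbers, the barrier in electronic energy above the reactant at its lowest located minimum at ωB97M-V/def2-TZVP//B3LYP-D3(BJ)/def2-SVP in the gas phase of the Z-alkene path lies 5.7 kcal/mol above that of the E-alkene path.

What do the two transition states look like? One convention comes first: charges are IAO charges and bond orders are Wiberg bond orders in the IAO basis, at B3LYP-D3(BJ)/def2-SVP.

Take the E-alkene path. Its saddle point shows lengths of 1.86 Å for C9-N3 and 1.80 Å for C5-N6 at the E-alkene transition state. In the calculation, C9-N3 and C5-N6 are about equally far along at the E-alkene transition state, and the E-alkene transition state is early.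

Now the Z-alkene path. Here the optimised structure has lengths of 1.92 Å for C9-N3 and 1.82 Å for C5-N6 at the Z-alkene transition state, and the Z-alkene transition state is central.

Setting the two saddle points beside each other, C9-N3 at the Z-alkene transition state, 1.92 Å, is longer than that bond at the E-alkene transition state, 1.86 Å. The two paths are about the same in the C5-N6 distance, the charge on C9, the charge on C5, the charge on N6 and the charge on N3, all at the transition state.

Next, look at the far side of each step, the alkene and dinitrogen apart from each other: the reaction energy in electronic energy between the separate, relaxed molecules of the two sides at ωB97M-V/def2-TZVP//B3LYP-D3(BJ)/def2-SVP in the gas phase on the E-alkene path, -34.9 kcal/mol, is lower than that on the Z-alkene path, -32.4 kcal/mol.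

For a second look at the two barriers, the barrier in electronic energy above the reactant at its lowest located minimum at B3LYP-D3(BJ)/def2-SVP in the gas phase on the Z-alkene path, 14.4 kcal/mol, is higher than that on the E-alkene path, 8.8 kcal/mol.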